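Begin with what sits around the reacting atoms in the drawing: `FC(C1[C@@H](N)C[C@H](C=1)[C:1]([O-:8])=O)(F)F.c1c([CH2:7][Br:3])ccc(F)c1>>FC(F)(F)C1=C[C@H]([C:1]([O:8][CH2:7]c2ccc(F)cc2)=O)C[C@@H]1N.[Br-:3]`. C7 is a methylene carbon that carries Br3 and a benzene ring with a fluorine para to it. In the substrate, O8 is the negatively charged oxygen of the carboxylate, and the carboxylate carbon C1 sits on a ring carbon. That ring has five members, and it also bears an amino group and a trifluoromethyl group.

The change drawn is a halide displacement at carbon by a carboxylate.

O8-C7 forms and C7-Br3 breaks, so the ester and the bromide ion appear on the right.

The forecaster reasoned that the step should release energy, because a localized charge on the carboxylate would be traded for a large, diffuse bromide ion while a strong carbon-oxygen bond forms. The forecaster concluded that this should give a somewhat early transition state. It reasoned that the ring beside C7 should ease the barrier and loosen the structure through conjugation with the flattened carbon. The forecaster judged that the distant trifluoromethyl group should make the carboxylate slightly less nucleophilic. It thought that any contact between the amino group and the carboxylate would cost a little too. Both effects were expected to raise the barrier only slightly. The forecaster expected O8-C7 to remain long at the saddle point, with C7-Br3 stretched beyond its length in the reactant.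

The computed structures on either side of the step have C7-Br3 measuring 1.99 Å at the path's reactant end and an O8-C7 distance of 1.45 Å at the end of the path. The saddle point shows lengths of 2.05 Å for O8-C7 and 2.49 Å for C7-Br3 in the transition structure, beside an angle O8-C7-Br3 of 168° in the transition state. On the forming bond, the blind guess of 2.05 Å for O8-C7 at the saddle turned out right to the printed digit. The forecast of 2.37 Å for C7-Br3 lay 0.12 Å too short.

GFN2-xTB provided both the charges and the Wiberg bond orders. The optimised structure shows O8-C7 with a bond order of 0.29 in the transition state and C7-Br3 with a bond order of 0.49, beside C1-O8 with a bond order of 1.38.

Which partner gives electrons? The substrate has given up charge at the saddle point, and the fluorobenzyl bromide has taken up charge at the transition state.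

How high is the climb? Barriers start from the complex of both partners, in gas-phase free energy (298 K and 1 atm, low modes treated after Grimme), unless noted. The energies and coordinates are those of a neural network potential, OrbMol v2. The calculation arrives at a barrier that comes to 14.1 kcal/mol. The blind forecast of 12.0 kcal/mol for the barrier was 2.1 kcal/mol too low. The path started from a single starting conformer. The potential was built to copy ωB97M-V in def2-TZVPD.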